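In `C=C/[CH:8]=[CH:1]\[CH:9]=[CH:5]/[CH2:6]C1CCC1>>C=C[CH2:8]/[CH:1]=[CH:9]\[CH:5]=[CH:6]\C1CCC1`, the bond H6-C6 has to break and the bond H6-C8 has to form. H6 leaves C6, the carbon that carries the four-membered ring, and arrives on C8, the carbon that carries the vinyl group. Between these two carbons lie C5, C9 and C1. C6-C5 rises to a double bond and C9-C1 rises to a double bond, while C5-C9 drops to a single bond and C1-C8 drops to a single bond. The three double bonds of the reactant form one unbroken chain. In the product, C8 is a methylene carbon that separates the vinyl group from the other two double bonds.

The step drawn here, read from left to right, is a [1,5]-sigmatropic hydrogen shift.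

On which level does this step stand? The saddle point and the minima on both sides were optimised at B3LYP-D3(BJ)/def2-SVP, and each other level here is a single point on those geometries. Two questions are open. What does leaving that level do to the barrier? And how high is the barrier at each level? Unless the sentence names something else, read every energy as electronic energy at B3LYP-D3(BJ)/def2-SVP in the gas phase and every barrier as measured from the reactant at its lowest located minimum.

Take the shifts in turn. In the first comparison, the basis set is the one thing that changes. Going from B3LYP-D3(BJ)/def2-SVP to B3LYP-D3(BJ)/def2-TZVP//B3LYP-D3(BJ)/def2-SVP, in electronic energy in the gas phase, raises the barrier, counted from the reactant at its lowest located minimum, by 1.3 kcal/mol. The next level keeps that basis set and brings in another functional. Going from B3LYP-D3(BJ)/def2-SVP to PBE0-D3(BJ)/def2-TZVP//B3LYP-D3(BJ)/def2-SVP, in electronic energy in the gas phase, lowers the barrier, counted from the reactant at its lowest located minimum, by 1.2 kcal/mol. The remaining level keeps the basis set again, with a third functional. Going from B3LYP-D3(BJ)/def2-SVP to ωB97M-V/def2-TZVP//B3LYP-D3(BJ)/def2-SVP, in electronic energy in the gas phase, raises the barrier, counted from the reactant at its lowest located minimum, by 2.2 kcal/mol.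

How high is the saddle point, then, level by level? The starting point is a barrier of 39.7 kcal/mol at B3LYP-D3(BJ)/def2-SVP in the gas phase, in electronic energy, above the reactant at its lowest located minimum. With the new basis set, the calculation finds a barrier of 41.0 kcal/mol at B3LYP-D3(BJ)/def2-TZVP//B3LYP-D3(BJ)/def2-SVP in the gas phase, in electronic energy, above the reactant at its lowest located minimum. The second functional on that basis set yields a barrier of 38.5 kcal/mol at PBE0-D3(BJ)/def2-TZVP//B3LYP-D3(BJ)/def2-SVP in the gas phase, in electronic energy, above the reactant at its lowest located minimum. The third one yields a barrier of 41.9 kcal/mol at ωB97M-V/def2-TZVP//B3LYP-D3(BJ)/def2-SVP in the gas phase, in electronic energy, above the reactant at its lowest located minimum.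

What remains is the relation between the two ends of the step, the chain of three double bonds and the product with its separated vinyl group. The same order of levels applies. The geometry's own level comes with a 4.9 kcal/mol reaction energy at B3LYP-D3(BJ)/def2-SVP in the gas phase, in electronic energy, between the reactant and the product, each at its lowest located minimum. Next stands a 4.1 kcal/mol reaction energy at B3LYP-D3(BJ)/def2-TZVP//B3LYP-D3(BJ)/def2-SVP in the gas phase, in electronic energy, between the reactant and the product, each at its lowest located minimum. Then comes a 3.9 kcal/mol reaction energy at PBE0-D3(BJ)/def2-TZVP//B3LYP-D3(BJ)/def2-SVP in the gas phase, in electronic energy, between the reactant and the product, each at its lowest located minimum. The list closes with a 2.6 kcal/mol reaction energy at ωB97M-V/def2-TZVP//B3LYP-D3(BJ)/def2-SVP in the gas phase, in electronic energy, between the reactant and the product, each at its lowest located minimum.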